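`C/[C:7](=[CH:9]/[C:4](c1ccco1)=[O:5])[O:3][CH:1]=O>>C[C:7](/[CH:9]=[C:4](/c1ccco1)[O:5][CH:1]=O)=[O:3]`

`C/[C:7](=[CH:9]/[C:4](C1OCCO1)=[O:5])[O:3][CH:1]=O>>C[C:7](/[CH:9]=[C:4](/C1OCCO1)[O:5][CH:1]=O)=[O:3]`

Taken from left to right as drawn, the one reaction is a 1,5-shift of an acyl group between the two oxygens of an enol ester of a 1,3-dicarbonyl compound and so is the other.

The single change between the two reactions is the group on C4: a 2-furyl group in the 2-furyl member, a 1,3-dioxolan-2-yl group in the 1,3-dioxolan-2-yl member. On the left-hand side of each member stands an enol ester. Its formyl group, with C1 as the carbonyl carbon, is bonded to O3; O3 is bonded to C7, which carries a methyl group and a double bond to C9; C9 is bonded to C4, the carbonyl carbon of the ketone with O5. On the right-hand side of each member stands an isomer with the formyl group on O5 and a ketone at C7. In both members the new bond is O5-C1, and O3-C1 is gone. As drawn, C4-C9 and C7-O3 each rise to a double bond, while O5-C4 and C9-C7 each drop to a single bond. The changed group sits directly on C4, an atom whose bonds change: a carbonyl carbon on the left-hand side, an alkene carbon bearing O5 on the right-hand side. O5 is next to that group's point of attachment, and O3 lies further off, beyond C9 and C7.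

The same structures, optimised at B3LYP-D3(BJ)/def2-SVP, are used for both kinds of energy, and the harmonic frequencies come from that level; the four reaction energies are computed at B3LYP-D3(BJ)/def2-SVP for the gas phase; two reaction energies within 1.0 kcal/mol of each other are too close to call; otherwise the more negative one is named as the lower; either member's reaction energy is a difference between the reactant and the product, each at its lowest located minimum: right-hand side less left-hand side; in the zero-point-corrected energy each molecule's electronic energy is raised by the zero-point energy of its harmonic vibrations. Taken in electronic energy, the reaction energy is 0.2 kcal/mol in the 2-furyl member's case and -2.2 kcal/mol in the 1,3-dioxolan-2-yl member's; the 1,3-dioxolan-2-yl member's reaction energy is the lower of the two, by 2.4 kcal/mol. In the zero-point-corrected energy, -0.1 kcal/mol is computed as the reaction energy of the 2-furyl member, -2.3 kcal/mol as that of the 1,3-dioxolan-2-yl member: the 1,3-dioxolan-2-yl member is lower in reaction energy by 2.2 kcal/mol. Subtracting the 2-furyl member's reaction energy from the 1,3-dioxolan-2-yl member's gives the energy of a formal exchange: the 1,3-dioxolan-2-yl member's reaction forwards, the 2-furyl member's backwards. As the kind of energy changes, the 2-furyl member's reaction energy shifts by -0.3 kcal/mol, the 1,3-dioxolan-2-yl member's by -0.1 kcal/mol; that takes the difference from -2.4 kcal/mol to -2.2 kcal/mol: a change of 0.2 kcal/mol. Within the class (294 counted pairs from 224 reactions), a pair's difference changes by a median of 0.1 kcal/mol, against 0.3 kcal/mol for a reaction energy alone, both as sizes; in eight pairs out of ten the change is 0.3 kcal/mol or less; ranking is possible in electronic energy for 76 pairs: in the zero-point-corrected energy the ranking comes out the same in 69, opposite in none, too close to call in 7; that count includes this pair. On a further pair from this class, take the difference in the zero-point-corrected energy to be its value in electronic energy: within 0.3 kcal/mol of that value eight times out of ten; of the 76 ranked pairs the ranking survives in 69; the 0.1 kcal/mol of a difference compares with 0.3 kcal/mol for a reaction energy on its own: at least double; whether the harmonic treatment is right in itself, these counts do not say. The rule, applied to this pair, misses by 0.2 kcal/mol, within the 0.3 kcal/mol allowed; the ranking is the same both times: the 1,3-dioxolan-2-yl member lies lower in electronic energy and in the zero-point-corrected energy.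

How often such an estimate holds was counted on some computed cases of the class; for further cases it may hold less often.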